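The reaction as drawn is `[CH:8]#[N+:9][S-:2].C[C:1](C)=[CH:7]c1ccccc1F>>C[C:1]1(C)[S:2][N:9]=[CH:8][C@H:7]1c1ccccc1F`. In the first reactant, C8 carries one hydrogen and is triple-bonded to N9; N9 bears a formal positive charge and holds S2, which bears a formal negative charge and ends this three-atom chain. The second reactant has one carbon-carbon double bond outside its benzene ring, between C1 and C7. C1 carries two methyl groups, and C7 carries one hydrogen and a benzene ring with a fluorine atom ortho to the point of attachment. The two ends of the chain add across the double bond: C8-C7 forms between the carbon of the chain and the aryl-bearing carbon, and S2-C1 forms between the sulfur and the carbon with the two methyl groups. In the same step, C7-C1 drops to a single bond and C8-N9, triple as drawn, drops to a double bond. The product holds a new five-membered ring with one sulfur and one nitrogen atom in it. C1 now bears sulfur, and C7 now bears C8 and is a stereocentre, drawn with one configuration. This reaction's class has a card (a summary in numbers, counted over reactions of one class), which rests on 41 reactions of our own computing; each is, as drawn, a 1,3-dipolar cycloaddition of a nitrile sulfide to an alkene; without exception they pair a nitrile sulfide with a trisubstituted alkene; each holds 13 to 18 non-hydrogen atoms in all. At ωB97M-V/def2-TZVP//B3LYP-D3(BJ)/def2-SVP in the gas phase, all energies are electronic; a barrier counts from the separated molecules. The barriers on the card centre on a median of 9.8 kcal/mol and, for eight of ten, stay between 6.9 kcal/mol and 12.0 kcal/mol. Estimating each member by the median of all the others gives a mean absolute error of 1.8 kcal/mol, and 49% of the members come out within two kcal/mol. Estimated from the other members alone, this reaction's barrier is 9.6 kcal/mol. This reaction's barrier from the calculation itself is 9.9 kcal/mol. This barrier lies inside the span in which eight of ten of the card's barriers lie. The estimate missed by 0.3 kcal/mol, too low; that is smaller than the card's mean error of 1.8 kcal/mol. At the saddle point, in eight of ten of the card's reactions C8-C7 measures between 2.19 Å and 2.26 Å; the card's estimate is 2.21 Å, the calculated length 2.20 Å; in eight of ten of the card's reactions S2-C1 measures between 2.79 Å and 3.00 Å; the card's estimate is 2.87 Å, the calculated length 2.87 Å.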